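How high is the barrier when one aromatic ring in this molecule swings past the other? We turn to the drawing: `O=C(O)CCCNCc1cc2cc[cH:6][c:1](-[c:10]3[c:5]([CH3:3])ccc[cH:7]3)[c:9]2[s:2]1`. On the left hangs a carboxylic acid, and a chain of methylene groups leads from it to a secondary amine. Another methylene links that amine to a five-membered ring holding sulfur S2, and this ring is fused to a six-membered carbon ring. Both geometries and energies were produced by a neural network potential, OrbMol v2. C1 sits on the six-membered ring, directly beside the fusion atom C9, which is itself bonded to S2. From C1 the single bond C1-C10 reaches a benzene ring, and this bond is our axis. What happens here is a turn around the bond between two aromatic rings, through the flat form. Next to the axis, C5 bears a methyl group, C7 bears a hydrogen, C9 belongs to a fused ring and C6 bears a hydrogen. Going through the plane brings C5 past C6 and C7 past C9.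

The drawing leaves several questions open. How far apart do the methyl hydrogen on C5 and the hydrogen on C6 stay as they meet? How near does the hydrogen on C7 come to S2? Does the axis stretch at the top, and does the angle at C10 give way? And how high is the top above the start, and do the two ends differ in energy? Only this passage was computed, not the one that brings C5 past C9.

We take the shape first, point by point. The twist about C10-C1 reads 1° at the top of the barrier, against about 55° in the starting form and about 70° in the final form. The torsion angle C5-C10-C1-C9 measures -178° at the top of the barrier. At the top of the barrier, where C5 meets C6, H3···H6 is down to 1.91 Å. Where C7 passes C9, H7···S2 closes to 2.15 Å at the top of the barrier. C10-C1 comes to 1.51 Å at the top of the barrier, against 1.49 Å in the starting form and 1.49 Å in the final form. The angle C7-C10-C1 moves from 119° in the starting form to 119° at the top of the barrier and to 118° in the final form.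

Now we turn to the energies. Counting starts at the first minimum, in gas-phase electronic energy, unless said otherwise. We read a barrier of 15.6 kcal/mol in electronic energy for this passage, and beside it we write 16.5 kcal/mol as the free energy of activation at 298 K (Grimme's treatment of low modes). The path was traced from one starting conformer. End minus start is 0.3 kcal/mol in electronic energy, too little to call one the lower. The potential imitates ωB97M-V with def2-TZVPD. In free energy at 298 K, end minus start is -0.2 kcal/mol.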